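Which groups sit on or next to the reacting atoms in `Clc1cccc([C:9]([CH:1]=[C:10]=[O:2])=[O:5])c1.C[C:7]#[C:4]C>>C[c:7]1[o:5][c:9](-c2cccc(Cl)c2)[cH:1][c:10](=[O:2])[c:4]1C`?

As drawn, from left to right, this step is a [4+2] cycloaddition of an alpha-oxoketene with an alkyne to a 4H-pyran-4-one.

What does each molecule bring to the reacting atoms? The chain of `[O:2]=[C:10]=[CH:1][C:9](=[O:5])c1cccc(Cl)c1` runs from O5 through C9 and C1 to C10, and O2 is double-bonded to C10. C9 is a ketone carbon that bears a phenyl ring with a chlorine meta to C9. C1 lies between C9 and C10 and carries one hydrogen. C10 is bonded to C1 and O2 alone. In `C[C:7]#[C:4]C`, C7 is triple-bonded to C4, and each of these two carbons bears a methyl group.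

Which bonds join the two molecules? Two bonds form: O5-C7 at one end of the chain and C10-C4 at the other. Each new bond ends on an alkyne carbon that bears a methyl group.

Which bonds between atoms already joined change as drawn? C9-C1 rises to a double bond. O5-C9 drops to a single bond, and C1-C10 drops to a single bond. The triple bond C7-C4 becomes a double bond.

What ring stands in the product? The ring of `C[c:7]1[o:5][c:9](-c2cccc(Cl)c2)[cH:1][c:10](=[O:2])[c:4]1C` has six members: O5, C9, C1, C10, C4 and C7. O5, a carbonyl oxygen in the reactant, is its one heteroatom, and the two methyl-bearing carbons are neighbours.

Every barrier here is an electronic energy at B3LYP-D3(BJ)/def2-SVP; as its zero a barrier has the separated molecules; nothing was optimised in a solvent model: the gas-phase geometries are kept, and the energy in such a model is computed on them as they are.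

The barrier of this step is 13.1 kcal/mol in the gas phase, 13.8 kcal/mol in a conductor-like polarizable continuum model of toluene; that makes a shift of +0.7 kcal/mol.

Among the steps counted for the class, 277 in all, this change of medium moves the barrier by +1.4 kcal/mol in the median; +0.8 kcal/mol to +1.8 kcal/mol covers eight of ten steps; this step belongs to those counted and lies below that span.

Should a further step of the class come up, add 1.4 kcal/mol to the value in the gas phase, and the result estimates that step's barrier in the conductor-like model of toluene; the margin on that is 0.6 kcal/mol, the farthest that the span runs from its median; that margin is on the change of medium alone.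

With this step's own numbers the rule reads 13.1 kcal/mol plus 1.4 kcal/mol, or 14.5 kcal/mol; in the conductor-like model of toluene the calculation finds 13.8 kcal/mol, a distance of 0.7 kcal/mol, outside the margin; the barrier in the gas phase, left as it is, lies just as far from the value computed in the conductor-like model of toluene, 0.7 kcal/mol. With the geometries unchanged, a better level, ωB97M-V/def2-TZVP, gives this step a gas-phase barrier of 20.6 kcal/mol.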